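Trust only what the drawing shows: `FC(F)(F)O/[CH:1]=[CH:9]/[CH:6]=[CH:2]/COC[CH:3]=[CH2:8]>>FC(F)(F)O[C@@H:1]1[CH2:8][C@H:3]2COC[C@@H:2]2[CH:6]=[CH:9]1`

What sits on the reacting atoms? C1 carries a trifluoromethoxy group. C1, C9, C6 and C2 form a chain with two double bonds, and C2 carries a methylene group that leads through an ether oxygen and a second methylene group to C3. C3 and C8 make up a vinyl group, and C8 is a methylene end with no substituent. Two bonds form, C2-C3 and C1-C8. C1-C9, C2-C6 and C3-C8 each drop to a single bond, and C6-C9 rises to a double bond.

The step drawn here, read from left to right, is an intramolecular Diels-Alder reaction.

The forecaster reasoned that the trifluoromethoxy group would activate the chain only feebly. It reasoned that the vinyl group would offer no activation either. The forecaster expected a barrier at the level of unactivated partners, lowered by the tether and raised by the trans ring fusion. The forecaster expected C2-C3 to run ahead of C1-C8, since the tether should draw C2 and C3 close and the group on C1 should hold the other bond back. One transition state in a single stage was expected, with no intermediate. The forecaster judged that the transition state would lie at a central position, since the drive would be moderate and the bonds incomplete at the saddle.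

Before any figure, the terms: the setting, unless another is named: electronic energy, B3LYP-D3(BJ)/def2-SVP, the gas phase, with a barrier measured from the minimum at the reactant end of the path. Charges are IAO charges and bond orders are Wiberg bond orders in the IAO basis.

Where does the transition state lie? 45% of the stretch of the path in which the bonds change lies before the transition state.

How far apart do C2 and C3 stand there, and C1 and C8? 45% into the stretch of the path in which the bonds change, the electronic energy at B3LYP-D3(BJ)/def2-SVP in the gas phase stands at 17.1 kcal/mol above the minimum at the reactant end of the path; C2-C3 is 2.17 Å long (bond order 0.35), C1-C8 is 2.32 Å long (0.34).

What does the climb to that saddle cost? The calculation gives a barrier of 21.7 kcal/mol at ωB97M-V/def2-TZVP//B3LYP-D3(BJ)/def2-SVP in the gas phase, in electronic energy, above the minimum at the reactant end of the path. Beside it stands a barrier of 17.1 kcal/mol at B3LYP-D3(BJ)/def2-SVP in the gas phase, in electronic energy, above the minimum at the reactant end of the path. The blind forecast of 24.0 kcal/mol for the barrier in electronic energy above the minimum at the reactant end of the path at B3LYP-D3(BJ)/def2-SVP in the gas phase was 6.9 kcal/mol too high.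

How far have the forming bonds gone at the saddle? The blind forecast that the transition state would be central does not hold: at the transition state the two forming bonds stand, on average, at 35% of their change in bond order; under 40% counts as early and over 60% as late, so it is early; the per cent of the stretch measures something else, the place on the way.

Do C2-C3 and C1-C8 change together or one after the other? At the transition state, C2-C3 and C1-C8 are about equally far along. C2-C3 has made half of its change by 53% of the stretch of the path in which the bonds change, and C1-C8 has made half of its change by 55% of that stretch. The blind forecast that C2-C3 would change before C1-C8 along the path stays open: the calculation does not settle it.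

How many stages does the path run in? The forecast that the path would run in one stage holds: the path runs in one stage.

Farther down the path, what do C2-C3 and C1-C8 measure? 96% into the stretch of the path in which the bonds change, the electronic energy at B3LYP-D3(BJ)/def2-SVP in the gas phase stands at 21.5 kcal/mol below the minimum at the reactant end of the path; C2-C3 is 1.62 Å long (bond order 0.92), C1-C8 is 1.75 Å long (0.91).

The point at 96% of that stretch is not the path's end: its energy stands 16.3 kcal/mol above the minimum at the product end of the path. Over the whole step the calculation finds a -37.8 kcal/mol reaction energy at B3LYP-D3(BJ)/def2-SVP in the gas phase, in electronic energy, between the minima at the two ends of the path.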